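The forecaster had the drawn structures and nothing else. What do those structures show? They show this step: `c1(c(cccc1)OCc1ccc(cc1)Cl)C[N:5](Cc1ccccn1)CCC[CH2:3][Br:9]>>C1C[N+:5](Cc2ccccn2)([CH2:3]C1)Cc1ccccc1OCc1ccc(cc1)Cl.[Br-:9]`. As drawn, the step is a cyclisation in which an amine displaces bromide from its own chain. In the reactant, N5 carries three carbon groups, and one of them is a four-carbon chain with Br9 on its terminal carbon C3. The cationic product contains a five-membered ring, and bromide is the second product. N5-C3 forms and C3-Br9 breaks. The forecaster saw no energy and no calculated distance.

What could be reasoned from so little? The forecaster reasoned that a neutral molecule would become a contact ion pair in the gas phase and that only the attraction of the two ions would pay for the separation. It argued that the ring closure should cost little entropy and that the nitrogen should be a fairly good nucleophile. It expected the benzyl and pyridylmethyl groups to help stabilise the growing positive charge, and it reasoned that bromide would leave more readily than chloride. Against this, the forecaster reasoned that the short tether should bend the approach below a straight line and that the reactant might lose folded contacts. The forecaster weighed the two sides and concluded that the barrier would lie below that of an unassisted intermolecular reaction of a weak amine. The forecaster also reasoned that the gas phase should demand much charge development at the transition state. It expected C3-Br9 to be strongly stretched there and N5-C3 to be fairly advanced but clearly longer than in the product.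

What has to be known now is the energy. Counting starts at the starting minimum, in gas-phase free energy (298 K, 1 atm, low modes after Grimme). Both energies and geometries are those of a neural network potential named OrbMol v2. What separates reactant and product? This step has a -1.6 kcal/mol reaction energy between the minima at either end, with the products together as an ion pair. And how high is the climb? The step faces a barrier of 24.4 kcal/mol. The blind forecast of 20.0 kcal/mol for the barrier came out 4.4 kcal/mol too low. The path was followed from a single starting conformer.

Next comes the geometry, one changing bond at a time. The Wiberg bond orders come from GFN2-xTB. Take the bond that closes the ring. The saddle point shows N5-C3 at 2.04 Å at the saddle. The guess of 2.10 Å for N5-C3 lay 0.06 Å too long. The transition state also carries a bond order of 0.32 for N5-C3, and the product has N5-C3 of length 1.51 Å at the end of the path.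

What about the bond to the leaving bromine? Its length needs a reference. The reactant has C3-Br9 of length 1.95 Å at the reactant end. The transition state has a bond order of 0.56 for C3-Br9 at the saddle point and C3-Br9 measuring 2.47 Å at the saddle point. The guess of 2.50 Å for C3-Br9 turned out 0.03 Å too long. The potential was built to copy ωB97M-V with def2-TZVPD.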